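How far along its path does the saddle point of this step lie, and where does that place it among the steps of its class?

At the reactant end of the path, before any bond has started to change, the two partners are still unlinked molecules. The reaction as drawn is `Cl[C:7]#[N+:3][N-:5]c1ccccc1.NC(=O)[CH:4]=[CH2:9]>>NC(=O)[C@@H:4]1[N:5](c2ccccc2)[N:3]=[C:7](Cl)[CH2:9]1`. The step drawn here, read from left to right, is a 1,3-dipolar cycloaddition of a nitrile imine to an alkene.

The nitrile imine is `Cl[C:7]#[N+:3][N-:5]c1ccccc1`. Its reacting chain runs through C7, N3 and N5. C7 carries a chlorine atom and is joined to N3 by a triple bond as drawn. N3 bears a formal positive charge and no substituent. N5 bears a formal negative charge and a phenyl group. The alkene is `[CH2:9]=[CH:4]C(N)=O`. Its two reacting carbons are C4 and C9, joined by a double bond. C4 carries one hydrogen and a primary amide group, attached through the carbonyl carbon, so a carbonyl group stands right next to C4. C9 is a methylene end, with two hydrogens and no other group.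

The product is `NC(=O)[C@H:4]1[CH2:9][C:7](Cl)=[N:3][N:5]1c1ccccc1`. Two new bonds connect the partners. C7-C9 forms between the carbon that bears chlorine and the methylene end. N5-C4 forms between the nitrogen that bears the phenyl group and the carbon that bears the amide group. C9-C4 drops to a single bond. Every atom of both reactants is present in the product, and the formal charges of the nitrile imine are gone from it.

The product holds a five-membered ring of N5, N3, C7, C9 and C4. In this ring C7 still carries the chlorine atom and is doubly bonded to N3. N5 still carries the phenyl group and is now bonded to N3 and C4 as well. C4 still carries the amide group and its hydrogen, and it is a stereocentre as drawn. C9 is a ring methylene group between C4 and C7. In the transition state between the two ends of the path, the amide carbonyl group is s-trans to the reacting C4-C9 double bond.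

Energies are electronic, at B3LYP-D3(BJ)/def2-SVP in the gas phase, counted from the complex of the two partners; how far a bond has come means the share made of its change in Wiberg bond order between the path's two ends. 3.0 kcal/mol is the barrier, -64.7 kcal/mol the reaction energy. The saddle point in numbers: C7-C9 2.45 Å (bond order 0.19) and N5-C4 2.52 Å (bond order 0.13). The 273 steps of its class, computed alike, have a median of 23% for how far the two forming bonds have come at the saddle point, and eight of ten lie between 19% and 26%; here it is 16% on the mean: this step lies under the lower end of that span. Up to a reaction energy of -56.0 kcal/mol, their median, these steps make up the more downhill half, with saddle points at a median of 22%; the other half at 25%: in this class the bonds have come less far at the saddle points of the more downhill steps; this step is of the more downhill half. Three classes computed alike, in the order of their median reaction energies, each with that median and with the median of how far the bonds have come at its saddle points: this step's own class, 273 steps: -56.0 kcal/mol, 23%; 43 steps of the kind a retro-Diels-Alder loss of an alkene from a bicyclooctadiene to an arene: -10.3 kcal/mol, 50%; 46 steps of the kind a 1,3-shift of a silyl group from nitrogen to oxygen: +9.2 kcal/mol, 51%. Within 4 points of the median of this step's class: there lie eight of ten or more of its steps, and so much a next step of the class has to allow for; less far the more downhill that next step is.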